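`C/[N:5]=[CH:8]/[C:4](Cl)=[CH:3]\[O:9][SiH:6](C)C>>C[N:5](/[CH:8]=[C:4](/Cl)[CH:3]=[O:9])[SiH:6](C)C`

`C/[N:5]=[CH:8]/[C:4](C)=[CH:3]\[O:9][SiH:6](C)C>>C[N:5](/[CH:8]=[C:4](/C)[CH:3]=[O:9])[SiH:6](C)C`

As drawn, from left to right, either reaction is a 1,5-shift of a silyl group from oxygen to nitrogen.

Both reactions start from the same open chain of five heavy atoms: N5, C8, C4, C3 and O9. N5 carries a methyl group, and C8 and C3 each carry a hydrogen. Each starting molecule is an imine at one end, with N5 double-bonded to C8, and a silyl enol ether at the other, with C4 double-bonded to C3 and C3 single-bonded to O9. Si6 is bonded to O9 and carries one hydrogen and two methyl groups. In both reactions, N5-Si6 forms and O9-Si6 breaks. Along the chain, C3-O9 rises to a double bond and C8-C4 rises to a double bond, while N5-C8 drops to a single bond and C4-C3 drops to a single bond. The one group that differs stands on C4: a chlorine atom in the chloro member, a methyl group in the methyl member. C4 is the middle atom of the chain, two bonds from N5 and two from O9. Neither bond to silicon ends on it, but it is bonded directly to C3 and C8. Each product is an aldehyde with C3 as its carbonyl carbon. N5 now carries the methyl and silyl groups and is bonded to C8, which is double-bonded to C4.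

The zero of both barriers is the reactant at its lowest located minimum; which barrier is the lower is said only for gaps over 1.0 kcal/mol; the kind of energy and the medium stay the same throughout: electronic energy, in the gas phase; both levels are asked on one set of geometries, optimised at B3LYP-D3(BJ)/def2-SVP.

At M06-2X/def2-TZVP the barrier is 6.1 kcal/mol for the chloro member and 8.8 kcal/mol for the methyl member; the gap is 2.7 kcal/mol, and the lower barrier is the chloro member's.

The chloro member's barrier stands at 5.1 kcal/mol and the methyl member's at 7.5 kcal/mol at ωB97M-V/def2-TZVP: the chloro member has the lower one, by 2.4 kcal/mol.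

The barriers move by -1.0 kcal/mol for the chloro member and by -1.3 kcal/mol for the methyl member between M06-2X/def2-TZVP and ωB97M-V/def2-TZVP; the gap between the two, counted as the methyl member's barrier less the chloro member's, changes from +2.7 kcal/mol to +2.4 kcal/mol, by 0.3 kcal/mol.

Across 72 counted pairs of 62 reactions in this class, 1.3 kcal/mol is the median size of a barrier's move and 0.4 kcal/mol that of a gap's; eight of ten gaps move by 0.7 kcal/mol or less; counted over the 51 pairs whose gap is called at M06-2X/def2-TZVP: the same order at ωB97M-V/def2-TZVP in 50, the other order in none, too close to call in 1; the count holds this pair too.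

When a further pair of the class is taken up, the estimate of the gap at ωB97M-V/def2-TZVP is the gap at M06-2X/def2-TZVP, to within 0.7 kcal/mol in eight cases of ten; a barrier by itself moves by 1.3 kcal/mol in the median, at least twice as far as a gap (0.4 kcal/mol); these numbers are on the change of level alone, not on how true either level is.

For this pair the gap's move is 0.3 kcal/mol: within the 0.7 kcal/mol of eight in ten; the chloro member has the lower barrier at M06-2X/def2-TZVP and at ωB97M-V/def2-TZVP alike: the order holds.

How often such an estimate holds was counted on some computed cases of the class; for further cases it may hold less often.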